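`C[C:8](C)=[C:2]=O.C[Si](C)(C)[C:3]#[CH:1]>>C[Si](C)(C)[C:3]1=[CH:1][C:2](=O)[C:8]1(C)C`

`C[C:8](C)=[C:2]=O.COC[C:3]#[CH:1]>>COC[C:3]1=[CH:1][C:2](=O)[C:8]1(C)C`

Each of the two reactions drawn here, read from left to right, is a [2+2] cycloaddition of a ketene with an alkyne to a cyclobutenone.

One group on C3 is the single change between the two structures: a trimethylsilyl group in the trimethylsilyl member, a methoxymethyl group in the methoxymethyl member. In the trimethylsilyl member, silicon is bonded directly to C3 and bears three methyl groups. In the methoxymethyl member, a methylene carbon is bonded to C3, and the ether oxygen on that carbon bears a methyl group. Each alkyne is terminal: C1 carries a hydrogen, and C3 is the other alkyne carbon. The ketene is the same molecule in both members: C8 bears two methyl groups and is double-bonded to C2, and C2 is double-bonded to oxygen. In both reactions, two new carbon-carbon bonds form, C8-C3 and C2-C1, and no bond breaks outright. C8-C2 drops to a single bond; C1-C3, triple in each alkyne, is a double bond in each product. The changed group stands directly on a reacting atom, C3, one end of the new bond C8-C3. Each product is a cyclobutenone with a four-membered ring of carbon atoms. Its carbonyl carbon is C2, and its ring double bond joins C1 and C3.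

No lower barrier is named where the two lie within 1.0 kcal/mol; each structure is the one optimised at B3LYP-D3(BJ)/def2-SVP, whatever the level of its energy; electronic energy and the gas phase apply to every barrier here; a barrier means, for both members, the height above the separated molecules. At B3LYP-D3(BJ)/def2-SVP, the trimethylsilyl member has a barrier of 16.9 kcal/mol and the methoxymethyl member one of 17.8 kcal/mol: 0.9 kcal/mol apart, and so too close to call. At B3LYP-D3(BJ)/def2-TZVP the calculation gives 19.9 kcal/mol for the trimethylsilyl member and 21.1 kcal/mol for the methoxymethyl member, a gap of 1.2 kcal/mol with the trimethylsilyl member as the lower. Between B3LYP-D3(BJ)/def2-SVP and B3LYP-D3(BJ)/def2-TZVP the two barriers move by +3.0 kcal/mol (the trimethylsilyl member) and +3.3 kcal/mol (the methoxymethyl member); the gap between the two, counted as the methoxymethyl member's barrier less the trimethylsilyl member's, changes from +0.9 kcal/mol to +1.2 kcal/mol, by 0.3 kcal/mol. Across 60 counted pairs of 53 reactions in this class, by size, the median move is 2.9 kcal/mol for a barrier and 0.8 kcal/mol for a gap, and eight gaps of ten move by 1.3 kcal/mol or less; 50 of the pairs have a gap that is called at B3LYP-D3(BJ)/def2-SVP: at B3LYP-D3(BJ)/def2-TZVP the order is kept in 46 of these, turned round in none and too close to call in 4; this pair is among those counted. If a further pair of this class is in question, the gap at B3LYP-D3(BJ)/def2-SVP carries over to B3LYP-D3(BJ)/def2-TZVP as it is, within 1.3 kcal/mol in eight cases of ten; against a gap's 0.8 kcal/mol, a barrier's own median move is 2.9 kcal/mol: twice as much or more; none of these numbers says how accurate either level is. This pair's own move of the gap, 0.3 kcal/mol, lies within the 1.3 kcal/mol that covers eight cases of ten; and an order that cannot be called at B3LYP-D3(BJ)/def2-SVP is called at B3LYP-D3(BJ)/def2-TZVP: the lower barrier is the trimethylsilyl member's.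

How often such an estimate holds was counted on some computed cases of the class; for further cases it may hold less often.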